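How high is the climb in this step, `COC(=O)[c:5]1[n:1][n:7][n:2](COC(C)=O)[n:8]1>>COC(=O)[C:5]#[N+:8][N-:2]COC(C)=O.[N:1]#[N:7]`, and how long are the two breaking bonds at the top?

On seeing the structures, the forecaster thought that this ring would be costly to open. It reasoned that the stabilisation of the five-membered ring would be the main price of the step. Hold on to that thought for a moment, and let us read the drawing with care, the way anyone can with no computer at hand.

The step drawn here, read from left to right, is a loss of dinitrogen from a 2,5-disubstituted tetrazole to a nitrile imine.

Walk round the ring on the left: C5, N1, N7, N2, N8, and back to C5. That makes five ring atoms, one carbon and four nitrogens. C5 carries the ester group. N2 carries the acetoxymethyl group. Each labelled atom on the left has its place on the right, so you can trace every one of them across the arrow. Two bonds break, C5-N1 and N2-N7. That cuts the ring into two parts. N1 and N7 leave as dinitrogen, a molecule of its own. C5, N8 and N2 remain as an open chain, with the ester group at one end and the acetoxymethyl group at the other. In the drawing of that chain, C5 and N8 share a triple bond, N8 bears a formal positive charge and N2 a formal negative one.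

Now for the rest of the forecast. The forecaster reasoned that the ester group on C5 would conjugate with the developing triple bond. That conjugation should spread out the forming dipole and ease the barrier a little. The acetoxymethyl group on N2 was thought to do little either way. The forecaster judged that the cost of opening the ring would outweigh these effects. It inferred a figure for the barrier from that balance.

The same cost should also shape the transition state. The forecaster reasoned that a step giving up that stabilisation and forming a high-energy dipole would rise steeply in energy along the path. It concluded that the transition state would be late, with both breaking bonds already long. The forecaster mistook C5-N1 for the weaker bond of the two, which in such a ring is the nitrogen-nitrogen bond, N2-N7. It guessed a length for C5-N1 and a length for N2-N7 on that ground.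

So there are four items to settle: a barrier, two lengths and a position on the path. Let us take them one at a time, and let the calculation speak to each.

The level is ωB97X-D/def2-SVP//B3LYP-D3(BJ)/def2-SVP in the gas phase and the energies are given in electronic energy with zero-point energy, unless something else is named; a barrier is counted from the reactant at its lowest located minimum. For the whole step the calculation gives a reaction energy of 20.3 kcal/mol in electronic energy with zero-point energy between the separate, relaxed molecules of the two sides at ωB97X-D/def2-SVP//B3LYP-D3(BJ)/def2-SVP in the gas phase.

Next comes the climb to the saddle point. On the geometries optimised at B3LYP-D3(BJ)/def2-SVP, the saddle point's and those of the minima on both sides, the barrier in electronic energy with zero-point energy above the reactant at its lowest located minimum in the gas phase comes to 34.2 kcal/mol at B3LYP-D3(BJ)/def2-SVP, 43.6 kcal/mol at M06-2X/6-31G(d), 40.6 kcal/mol at PBE0-D3(BJ)/def2-TZVP, 41.4 kcal/mol at ωB97X-D/6-311+G(d,p) and 45.3 kcal/mol at ωB97X-D/def2-SVP. The blind forecast of 36.0 kcal/mol for the barrier in electronic energy with zero-point energy above the reactant at its lowest located minimum at ωB97X-D/def2-SVP//B3LYP-D3(BJ)/def2-SVP in the gas phase came out 9.3 kcal/mol too low.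

With the height settled, we can go to the geometry and take the bonds singly. The path opens with C5-N1 measuring 1.36 Å at the reactant end of the path, and the saddle point shows C5-N1 measuring 1.80 Å at the transition state. The forecast of 2.10 Å for C5-N1 came out 0.30 Å too long.

The nitrogen-nitrogen bond gets the same treatment. The ring starts with N2-N7 measuring 1.34 Å at the reactant end of the path, and the same saddle point has N2-N7 measuring 2.31 Å at the transition state. The forecast of 1.90 Å for N2-N7 came out 0.41 Å too short.

How far has each bond come at that point? The charges are IAO charges and the bond orders are of Wiberg's kind, in the IAO basis, at B3LYP-D3(BJ)/def2-SVP. The bond order of N2-N7 at the transition state, 0.23, is smaller than that of C5-N1, 0.49. Beside them stand a C5-N8 bond order of 1.82 at the transition state, an N7-N1 bond order of 2.63 and an N8-N2 bond order of 1.50.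

Now the course of the path. The path runs in two stages through a single transition state, with no minimum between them. Along the path N2-N7 changes before C5-N1. C5-N1 has made 63% of its change in bond order at the transition state, and N2-N7 has made 82% of its change in bond order. The two breaking bonds have made 73% of their change in bond order on average, with a synchronicity of 0.87 at the transition state. The blind forecast that the transition state would be late holds: this is a late transition state. For steps of this kind the more reliable ωB97M-V/def2-TZVP puts the reaction energy about 6 kcal/mol lower than ωB97X-D/def2-SVP does, which would make it about +14 kcal/mol with zero-point energy for this step.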